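Let us begin with what the forecaster could see, and what not. It saw the drawn structures, the list of bonds that change, and the questions asked. It saw no number from any calculation. You are in the same position for the next few minutes, so look at the reaction with me: `O=[C:7](O)[N:8](O)C[C:3](=O)[OH:6]>>O=[C:3]1C[N:8]1O.O=[C:7](O)[OH:6]`.

What does the drawing tell you? The reactant is `O=[C:7](O)[N:8](O)C[C:3](=O)[OH:6]`. N8 carries a hydroxyl group, a methylene group and the carboxyl carbon C7. The methylene group is bonded to C3, and C3 bears the hydroxyl oxygen O6. On the product side you find two molecules, `O=[C:3]1C[N:8]1O` and `O=[C:7](O)[OH:6]`. The one that holds N8 is a ring of three atoms: N8, the methylene carbon and the carbonyl carbon C3. Which bonds must change? N8-C3 forms and C7-O6 forms. C3-O6 breaks and N8-C7 breaks. At the saddle point the reacting atoms C3, O6, C7 and N8 make a ring of four atoms.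

Now to the reasoning from the structures alone. The forecaster argued that a four-centre exchange of single bonds would suffer from poor orbital overlap in a square arrangement. It reasoned that the hydroxyl group on C3 should be a poor leaving group, and that its new bond to C7 would make up for this only in part. The forecaster thought that the small ring with its trigonal carbon would be costly to build. It argued that the hydroxyl group on N8 and the carboxyl group at C7 should make this nitrogen a weak nucleophile. From all of this the forecaster expected a high barrier. The forecaster judged the products to be less stable than the reactant, and it concluded that the transition state should be late. It therefore expected a stretched C3-O6 bond, and it expected the new N8-C3 bond to be somewhat shorter than that.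

The RGD1 data set gives the saddle point and the energies: electronic energies at B3LYP-D3/TZVP in the gas phase, each side as the set optimised it, each molecule on its own. Ours, on the set's geometries, are the bond orders (Wiberg, IAO basis) and the IAO charges, at B3LYP-D3(BJ)/def2-SVP. The set assigned the saddle point to this reaction with a trained classifier, and it reports no path followed from it at a DFT level.

Where do the four reacting atoms stand at the saddle point? Take the closing bond of the small ring: the optimised structure has an N8-C3 distance of 1.84 Å at the transition state. On this distance, the forecast of 1.85 Å for N8-C3 came out 0.01 Å too long, which counts as a hit. And the bond between C3 and its hydroxyl oxygen? The computed geometry shows a C3-O6 distance of 2.15 Å. The forecast of 1.98 Å for C3-O6 came out 0.17 Å too short. The two bonds at C7 complete the ring of four, with a C7-O6 distance of 1.52 Å and an N8-C7 distance of 1.56 Å.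

How far has each bond come? Bond orders answer that for the one picture you have. For the two bonds at C3: C3-O6 has made 81% of its change in bond order, and N8-C3 has made 34% of its change in bond order. For the two bonds at C7: C7-O6 has made 67% of its change in bond order, and N8-C7 has made 38% of its change in bond order. Across the whole ring, the four forming and breaking bonds have made 55% of their change in bond order on average. As for the look of the saddle point, the blind forecast that the transition state would be late does not hold: the saddle point is central.

How do the two sides compare in energy? The calculation finds a 67.2 kcal/mol reaction energy. For the way back you have a reverse barrier of 22.5 kcal/mol above the separate products. What remains is the height in the forward direction, which comes out as an 89.7 kcal/mol barrier above the reactant. Regarding that height, the blind forecast of 56.0 kcal/mol for the barrier came out 33.7 kcal/mol too low.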